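Which groups sit on the reacting atoms, or next to them, in `O=c1o[cH:9][cH:3][cH:8][cH:4]1.c1ccc([CH:6]=[CH2:5])nc1>>O=C1O[C@H:9]2[CH:3]=[CH:8][C@@H:4]1[CH2:5][C@H:6]2c1ccccn1`? C9 carries the ring oxygen of the pyrone, C4 is bonded to its carbonyl carbon, C6 carries a pyridine ring through the ring carbon beside the nitrogen, and C5 is the methylene end of the vinyl group.

The step drawn here, read from left to right, is a Diels-Alder reaction of a 2-pyrone with an alkene.

What are the two molecules on the left? The pyrone, `O=c1[cH:4][cH:8][cH:3][cH:9]o1`, is a cyclic ester, a six-membered ring of five carbons and one oxygen. From that oxygen the ring runs through C9, C3, C8 and C4 back to the carbonyl carbon. Its partner, `[CH2:5]=[CH:6]c1ccccn1`, brings the double bond C5-C6.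

Which bonds are new, and which are gone? C4-C5 forms, joining the methylene end to the carbon beside the carbonyl group. C9-C6 forms, joining the carbon that bears the pyridine ring to the carbon that bears the oxygen. No bond breaks as drawn. C5-C6 drops to a single bond, C4-C8 drops to a single bond, C3-C9 drops to a single bond, and C8-C3 rises to a double bond.

What stands on the right? The product, `O=C1O[C@H:9]2[CH:3]=[CH:8][C@@H:4]1[CH2:5][C@H:6]2c1ccccn1`, is a single bicyclic lactone. C4 and C9 are its bridgeheads, linked by three bridges of two atoms each: C3 and C8; C5 and C6; and the carbonyl carbon with the ester oxygen. C4, C6 and C9 are drawn as stereocentres, each with one hydrogen.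

A reaction energy is the difference between the separate, relaxed molecules of the two sides; the comparison is of electronic energies in the gas phase; only the level of the energy changes: the geometries are those of B3LYP-D3(BJ)/def2-SVP.

From B3LYP-D3(BJ)/def2-SVP to ωB97M-V/def2-TZVP this step's reaction energy goes from -23.5 kcal/mol to -29.4 kcal/mol: a shift of -5.9 kcal/mol.

Among the 317 steps counted for this class, the median shift is -5.2 kcal/mol, with eight of ten between -6.4 kcal/mol and -4.2 kcal/mol; this step, one of those counted, lies inside that span.

For a further step in this class, take 5.2 kcal/mol off the value at B3LYP-D3(BJ)/def2-SVP, and the result estimates its reaction energy at ωB97M-V/def2-TZVP, usually to within 1.2 kcal/mol, that span's farthest reach from its median; such a margin covers the move from one level to the other and says nothing of the error left at the second.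

On this step: -23.5 kcal/mol less 5.2 kcal/mol gives -28.7 kcal/mol; at ωB97M-V/def2-TZVP the calculation gives -29.4 kcal/mol; the difference, 0.7 kcal/mol, is inside the margin.

How often such an estimate holds was counted on some computed cases of the class; for further cases it may hold less often.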